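How high is the barrier for this step on copper? We turn to the drawing and read it before we reach for any energy.

`[Cu:5]<-1([B:2]2OCCO2)(<-[CH:1](=[CH2:4]1)Cn1/c(scc1-c1ccc(C)cc1C)=N/C(c1ccccc1)=O)<-[C:3]1N(C(=C(N1C)C)C)C>>[Cu:5](<-[C:3]1N(C)C(=C(N1C)C)C)[C@@H:1](Cn1/c(scc1-c1c(cc(C)cc1)C)=N/C(=O)c1ccccc1)[CH2:4][B:2]1OCCO1`

What happens here is the shift of a boryl group from copper to the end carbon of a bound alkene. We look at the metal first. The ligands of Cu5 at the start include a tetramethyl imidazolylidene carbene and a boryl group. Besides these, the alkene C1-C4 sits on Cu5 side-on, with C4 as its terminal methylene. The carbene carbon is C3, and B2 belongs to a dioxaborolane ring. C1 bears a methylene that leads to the nitrogen of a thiazoline ring, and that ring carries a dimethylphenyl group and a benzoyl imine. As the drawing has it, C4-B2 forms while Cu5-B2 and Cu5-C4 break. In the final drawing Cu5 holds the carbene and C1, and C1 is a stereocentre.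

The drawing leaves some questions open for us. Which spin state do we assign? All three points were calculated with paired spins, as a singlet. Does the opposite orientation of the alkene enter our story? The drawing set the direction of addition, the calculation did not choose it, and the direction with Cu5 on C4 is not covered here. Do the imine, the carbonyl or the thiazoline ring take part? No other reactive group of the molecule was tested. The neural network potential OrbMol v2 yielded both energies and geometries; OrbMol v2 imitates ωB97M-V/def2-TZVPD, and a small network trained at this level on similar steps corrected geometries and energies alike.

Now we take the shape at the three points, and we begin with the new bond. How far along is it at the saddle point? No length is given for C4-B2 at the saddle, where the method is less sure. After the step C4-B2 measures 1.56 Å. Next comes the boron on the metal. Does it loosen on the way up? Cu5-B2 is 2.04 Å both before the step and at the saddle point. What happens between C4 and the metal? Cu5-C4 comes to 1.97 Å at the transition state, against 1.99 Å before the step and 2.91 Å after the step. We now follow the alkene carbons. C1-C4 goes from 1.39 Å through 1.48 Å at the transition state to 1.55 Å. We then turn to the remaining contacts of the copper. At the transition state Cu5-C1 reads 2.02 Å; it is 2.09 Å before the step and 1.97 Å after the step. Cu5-C3 stands at 1.91 Å in the transition state, against 1.97 Å before the step and 1.93 Å after the step.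

That leaves the energies, the question we opened with. The measure is gas-phase electronic energy, from the starting form. The path passes through a saddle point 9.5 kcal/mol above the start. The barrier belongs to a single starting conformer. Counted from the start, the final form is 25.9 kcal/mol lower.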